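`COc1cccc([C:6]([CH:2]=[CH2:4])=[N+:5]=[N-:7])c1`

The diazo carbon C6 of `[CH2:4]=[CH:2][C:6](=[N+:5]=[N-:7])c1cccc(OC)c1` carries two groups: an aryl ring with a methoxy group in the meta position, and a vinyl group built from C2 and C4. C4 is the methylene end of that vinyl group, and N7 is the terminal nitrogen of the diazo group. The step as drawn is `COc1cccc([C:6]([CH:2]=[CH2:4])=[N+:5]=[N-:7])c1>>COc1cccc([C:6]2=[CH:2][CH2:4][N:7]=[N:5]2)c1`.

The new bond is C4-N7. C2-C6 rises to a double bond, and C4-C2 and C6-N5 each drop to a single bond. The product carries a five-membered ring. The step drawn here, read from left to right, is a 1,5-electrocyclisation of a vinyldiazo compound to a 3H-pyrazole.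

How hard should this closure be? The forecaster reasoned that the electrons move in one concerted cyclic shift. It expected conjugation with the aryl ring to stabilise the open diazo compound and to raise the barrier slightly. The forecaster judged the meta methoxy group to be close to neutral. It assumed that an end with no substituents would close freely.

And how much energy should the closure release? The forecaster expected a large gain from turning an energetic diazo compound into a cyclic azo compound. It reasoned that the gain should stop short of the maximum because the product keeps one tetrahedral carbon.

How high is the climb? Here barriers are counted from the reactant at its lowest located minimum; unless something else is named they are given in electronic energy, in the gas phase, at ωB97M-V/def2-TZVP//B3LYP-D3(BJ)/def2-SVP. The calculation gives a barrier of 24.7 kcal/mol in electronic energy above the reactant at its lowest located minimum at ωB97M-V/def2-TZVP//B3LYP-D3(BJ)/def2-SVP in the gas phase. The blind forecast of 13.0 kcal/mol for the barrier in electronic energy above the reactant at its lowest located minimum at ωB97M-V/def2-TZVP//B3LYP-D3(BJ)/def2-SVP in the gas phase lies 11.7 kcal/mol under the calculated value.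

Does the starting point of the count matter? The path has a minimum of its own at the reactant end. Counted from there, the climb comes to a barrier of 24.7 kcal/mol in electronic energy above the minimum at the reactant end of the path at ωB97M-V/def2-TZVP//B3LYP-D3(BJ)/def2-SVP in the gas phase.

What do other levels make of this saddle point? Side by side, keeping the structures of the saddle point and of the minima on both sides as B3LYP-D3(BJ)/def2-SVP gave them, the barrier in electronic energy above the reactant at its lowest located minimum in the gas phase is 23.9 kcal/mol at B3LYP-D3(BJ)/def2-SVP, 21.8 kcal/mol at B3LYP-D3(BJ)/6-31G(d), 23.4 kcal/mol at PBE0-D3(BJ)/def2-TZVP, 26.2 kcal/mol at ωB97X-D/def2-TZVP and 24.7 kcal/mol at ωB97M-V/def2-TZVP. Each can also be set against the level of the geometry. Going from B3LYP-D3(BJ)/def2-SVP to B3LYP-D3(BJ)/6-31G(d)//B3LYP-D3(BJ)/def2-SVP, in electronic energy in the gas phase, lowers the barrier, counted from the reactant at its lowest located minimum, by 2.1 kcal/mol. Going from B3LYP-D3(BJ)/def2-SVP to PBE0-D3(BJ)/def2-TZVP//B3LYP-D3(BJ)/def2-SVP, in electronic energy in the gas phase, moves the barrier, counted from the reactant at its lowest located minimum, by 0.4 kcal/mol, which counts as about the same. Going from B3LYP-D3(BJ)/def2-SVP to ωB97X-D/def2-TZVP//B3LYP-D3(BJ)/def2-SVP, in electronic energy in the gas phase, raises the barrier, counted from the reactant at its lowest located minimum, by 2.3 kcal/mol.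

What do the continuum solvents do? Going from the gas phase to a conductor-like polarizable continuum model of acetonitrile at B3LYP-D3(BJ)/def2-SVP, in electronic energy, moves the barrier, counted from the reactant at its lowest located minimum, by 0.5 kcal/mol, which counts as about the same. Going from the gas phase to the SMD (solvation model based on density) continuum model of acetonitrile at B3LYP-D3(BJ)/def2-SVP, in electronic energy, lowers the barrier, counted from the reactant at its lowest located minimum, by 1.1 kcal/mol. Going from the gas phase to a conductor-like polarizable continuum model of toluene at B3LYP-D3(BJ)/def2-SVP, in electronic energy, moves the barrier, counted from the reactant at its lowest located minimum, by 0.2 kcal/mol, which counts as about the same. Going from the gas phase to the SMD (solvation model based on density) continuum model of toluene at B3LYP-D3(BJ)/def2-SVP, in electronic energy, moves the barrier, counted from the reactant at its lowest located minimum, by 0.7 kcal/mol, which counts as about the same.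

Where does the step lead? The ring closure has a reaction energy of -8.3 kcal/mol in electronic energy between the minima at the two ends of the path at B3LYP-D3(BJ)/def2-SVP in the gas phase. The path shows a reaction energy of -15.0 kcal/mol in electronic energy between the minima at the two ends of the path at ωB97M-V/def2-TZVP//B3LYP-D3(BJ)/def2-SVP in the gas phase. The two sides have a reaction energy of -15.6 kcal/mol in electronic energy between the separate, relaxed molecules of the two sides at ωB97M-V/def2-TZVP//B3LYP-D3(BJ)/def2-SVP in the gas phase. The blind forecast of -20.0 kcal/mol for the reaction energy in electronic energy between the separate, relaxed molecules of the two sides at ωB97M-V/def2-TZVP//B3LYP-D3(BJ)/def2-SVP in the gas phase lies 4.4 kcal/mol under the calculated value.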